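How high does the barrier stand for this step? The drawing reads `[Pd+:6]<-1<-2([c:2]3c(cccc3)CN(Cc3ccccc3Br)C(C)(C)C)(<-[CH2:4]=[CH2:1]2)<-[P:5](C)(C)CC[P:3]1(C)C>>[Pd+:6]<-12(<-[c:2]3(c(CN(C(C)(C)C)Cc4ccccc4Br)cccc3)[CH2:4][CH2:1]2)<-[P:3](C)(C)CC[P:5]1(C)C`. The change drawn is an insertion of an alkene into a bond between cationic palladium and an aryl carbon. Pd6 carries the aryl carbon C2 and the alkene carbons C1 and C4, and the ring at C2 bears, on its neighbouring carbon, a methylene group joined to a nitrogen that also holds a tert-butyl group and a benzyl group with bromine on its ring. At the start Pd6 carries bis(dimethylphosphino)ethane. Both energies and geometries were computed with OrbMol v2, a neural network potential. The complex carries one positive charge, and no counterion was included. In the drawing C2-C4 forms while Pd6-C4 breaks and Pd6-C2 loosens. At the start C2 stands across Pd6 from P5, at the end C1 from P3; forms with the ligands rearranged were left out. The alkene starts near the plane of the other ligands, so no turn from an upright form is in the barrier. At the end C2 still fills a site on Pd6, and the drawing gives this looser hold as an arrow.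

The forecaster had the drawing, the kind of step, the method and a note on the starting form, and no number. The forecaster reasoned that a cationic centre left the alkene polarised and ready to accept the aryl group, and that little rotation was needed to line up C4 with C2. An aryl group, it judged, migrated well, its pi system tilting to let the ipso carbon reach C4 while contact with the metal remained, and this pointed to a moderate barrier, lower than for a comparable alkyl migration. It then weighed the narrow, strongly donating chelate: P5 opposite C2 weakened that bond and helped migration, while the electron-rich ligand made the alkene slightly less eager to accept the aryl group. The ortho benzylic amine, it reasoned, held the aryl ring in the proper orientation for migration and added some crowding that touched start and saddle about equally. The forecaster judged that trading a pi bond and a metal-aryl bond for a carbon-carbon sigma bond and a metal-alkyl bond was clearly downhill, even with a strained chelate around the retained contact at C2. The saddle it placed early to central, with Pd6-C2 stretching only a little, the ipso carbon staying attached through a three-centre arrangement.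

C2-C4 goes from 2.73 Å through 2.04 Å at the saddle point to 1.53 Å. The guess of 2.00 Å for C2-C4 in the transition structure was 0.04 Å too short. Pd6-C2 runs from 2.07 Å in the reactant form to 2.15 Å at the saddle point. The guess for Pd6-C2 in the transition state, 2.12 Å, was 0.03 Å too short. Pd6-C4 passes from 2.34 Å through 2.32 Å at the saddle point to 2.71 Å. C1-C4 reads 1.42 Å at the saddle point, against 1.35 Å in the reactant form and 1.53 Å in the product form. Pd6-C1 goes from 2.11 Å in the transition state to 2.06 Å in the product form. Pd6-P5 measures 2.28 Å in the transition structure, against 2.36 Å in the reactant form and 2.22 Å in the product form. Pd6-P3 passes from 2.27 Å through 2.32 Å in the transition state to 2.38 Å. In the reactant form the angle C2-Pd6-C1 is 107°, at the saddle point 91°. OrbMol v2 was fitted to ωB97M-V/def2-TZVPD, and a small network trained at this level on similar steps corrected its electronic energies. With the geometries set out, the opening question can be answered. Barriers count from the first minimum, in gas-phase electronic energy, if nothing else is said. The step demands a climb of 8.7 kcal/mol in electronic energy to the saddle point. A single initial conformer lies behind the barrier. The guess for the barrier in electronic energy, 15.0 kcal/mol, came out 6.3 kcal/mol too high. Beside it stands 9.4 kcal/mol as the free energy of activation at 298 K and one atmosphere (low modes treated after Grimme). Thermal terms come from the potential without the correction. The step ends 16.8 kcal/mol below its start in electronic energy. On end minus start in electronic energy the forecaster named -16.0 kcal/mol, which is 0.8 kcal/mol too high. The profile then holds 25.5 kcal/mol in electronic energy for the reverse step. In free energy at 298 K, end minus start is -15.0 kcal/mol.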